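A: Start with the bonds. In `C/[CH:8]=[CH:2]\[CH2:5][O:3]/[CH:4]=[CH:9]/C1CCCC1` a new bond C9-C8 forms, and O3-C5 breaks.
B: And the bonds in between?
A: C4-O3 rises to a double bond, and C5-C2 rises to a double bond. C9-C4 drops to a single bond, and C2-C8 drops to a single bond. That leaves the aldehyde `C[C@@H:8]([CH:2]=[CH2:5])[C@H:9](C1CCCC1)[CH:4]=[O:3]`, with a vinyl group on C8.
B: So six atoms take part. What shape do they adopt at the saddle point?
A: The reacting atoms form a ring of six atoms there, a chair. The cyclopentyl group on C9 and the methyl group on C8 are carried along unchanged.
B: Where do the geometries come from?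
A: The saddle point and the minima on both sides were optimised at B3LYP-D3(BJ)/def2-SVP. Every other level is a single point on those structures.
B: Then the open questions are these. How high is the barrier at the level of the geometries, and what does each other level make of it? State the convention before any energy.
A: Gladly: what follows is electronic energy at B3LYP-D3(BJ)/def2-SVP in the gas phase wherever nothing else is named, with each barrier counted from the reactant at its lowest located minimum.
B: Now the barriers, one level after another.
A: For this chair saddle point, keeping the structures of the saddle point and of the minima on both sides as B3LYP-D3(BJ)/def2-SVP gave them, the barrier in electronic energy above the reactant at its lowest located minimum in the gas phase is 26.3 kcal/mol at B3LYP-D3(BJ)/def2-SVP, 24.8 kcal/mol at B3LYP-D3(BJ)/6-31G(d), 31.5 kcal/mol at M06-2X/6-311+G(d,p), 32.9 kcal/mol at M06-2X/def2-TZVP and 32.1 kcal/mol at ωB97X-D/def2-TZVP.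
B: And the reaction energies?
A: The optimisation level yields a reaction energy of -14.5 kcal/mol in electronic energy between the separate, relaxed molecules of the two sides at B3LYP-D3(BJ)/def2-SVP in the gas phase. With the other basis set we get a reaction energy of -15.3 kcal/mol in electronic energy between the separate, relaxed molecules of the two sides at B3LYP-D3(BJ)/6-31G(d)//B3LYP-D3(BJ)/def2-SVP in the gas phase. Next come a reaction energy of -15.8 kcal/mol in electronic energy between the separate, relaxed molecules of the two sides at M06-2X/6-311+G(d,p)//B3LYP-D3(BJ)/def2-SVP in the gas phase and a reaction energy of -13.5 kcal/mol in electronic energy between the separate, relaxed molecules of the two sides at M06-2X/def2-TZVP//B3LYP-D3(BJ)/def2-SVP in the gas phase. The remaining level has a reaction energy of -15.8 kcal/mol in electronic energy between the separate, relaxed molecules of the two sides at ωB97X-D/def2-TZVP//B3LYP-D3(BJ)/def2-SVP in the gas phase.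
B: Now set each barrier against that of the geometries' own level, in the same order.
A: To begin, going from B3LYP-D3(BJ)/def2-SVP to B3LYP-D3(BJ)/6-31G(d)//B3LYP-D3(BJ)/def2-SVP, in electronic energy in the gas phase, lowers the barrier, counted from the reactant at its lowest located minimum, by 1.5 kcal/mol.
B: The next two levels?
A: Here going from B3LYP-D3(BJ)/def2-SVP to M06-2X/6-311+G(d,p)//B3LYP-D3(BJ)/def2-SVP, in electronic energy in the gas phase, raises the barrier, counted from the reactant at its lowest located minimum, by 5.2 kcal/mol. Likewise, going from B3LYP-D3(BJ)/def2-SVP to M06-2X/def2-TZVP//B3LYP-D3(BJ)/def2-SVP, in electronic energy in the gas phase, raises the barrier, counted from the reactant at its lowest located minimum, by 6.6 kcal/mol.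
B: One level remains.
A: For that one, going from B3LYP-D3(BJ)/def2-SVP to ωB97X-D/def2-TZVP//B3LYP-D3(BJ)/def2-SVP, in electronic energy in the gas phase, raises the barrier, counted from the reactant at its lowest located minimum, by 5.8 kcal/mol.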